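How does this azimine take up this alkyne, and how high is the barrier on the way?

Let us start from the reactant end of the path and read the drawing with care: `C/[N:1]=[N+:6](\C)[N-:2]c1ccccc1.FC(F)[C:7]#[CH:9]>>C[N:1]1[N:6](C)[N:2](c2ccccc2)[CH:9]=[C:7]1C(F)F`.

The step drawn here, read from left to right, is a 1,3-dipolar cycloaddition of an azimine to an alkyne.

Take the left side atom by atom. In `C/[N:1]=[N+:6](\C)[N-:2]c1ccccc1` three nitrogens form a chain. N1 carries a methyl group and a double bond to N6. N6, the middle atom, carries the second methyl group and the formal positive charge. N2, at the other end of the chain, carries the phenyl group and the formal negative charge. The alkyne `FC(F)[C:7]#[CH:9]` has a triple bond between C7, which bears the difluoromethyl group, and C9, which bears a hydrogen.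

Now the right side, `C[N:1]1[N:6](C)[N:2](c2ccccc2)[CH:9]=[C:7]1C(F)F`. The two molecules have become one ring of five atoms, running N1, N6, N2, C9, C7 and back to N1. Two bonds form, N1-C7 and N2-C9. N1-N6 drops to a single bond. C7-C9, triple on the left, is double on the right. The phenyl group is still on N2, and the difluoromethyl group is still on C7.

What does the drawing leave open? The height of the barrier, the place of the transition state on the path, and the way the bonds share out their change.

Before we go on, a word on the numbers: energies are given in electronic energy at B3LYP-D3(BJ)/def2-SVP in the gas phase, unless something else is named, and a barrier is counted from the complex of the two partners. In the same way, charges are IAO charges and bond orders are Wiberg bond orders in the IAO basis.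

Begin with the two pairs of atoms that are bonded on the right side, N1 with C7 and N2 with C9. In the calculation, at 2% of the stretch of the path in which the bonds change the electronic energy at B3LYP-D3(BJ)/def2-SVP in the gas phase is 8.1 kcal/mol above the complex of the two partners, with N1-C7 at 2.75 Å (bond order 0.05), N2-C9 at 2.57 Å (0.07).

Where does the transition state lie? The transition state lies at 49% of the stretch of the path in which the bonds change.

Judged by how far the bond changes have come, the transition state is early.

Return now to the same four atoms, N1, C7, N2 and C9, and read their distances once more.

At 50% of the stretch of the path in which the bonds change the electronic energy at B3LYP-D3(BJ)/def2-SVP in the gas phase is 15.3 kcal/mol above the complex of the two partners, with N1-C7 at 2.23 Å (bond order 0.30), N2-C9 at 2.06 Å (0.38).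

At 50% of that stretch the path is not yet at its end: the energy there lies 68.2 kcal/mol above the minimum at the product end of the path.

The calculation finds a reaction energy in electronic energy between the minima at the two ends of the path at B3LYP-D3(BJ)/def2-SVP in the gas phase that comes to -52.9 kcal/mol.

Do the bonds change in one stage or in several? Along the path the bonds change in one stage.

And where does each of the two new bonds reach the middle of its change? N1-C7 reaches half of its change at 67% of the stretch of the path in which the bonds change, and N2-C9 reaches half of its change at 59% of that stretch.

That brings us back to your question: how high is the barrier? In the calculation the climb comes out as a barrier in electronic energy above the complex of the two partners at B3LYP-D3(BJ)/def2-SVP in the gas phase that comes to 15.3 kcal/mol. Beside it stands a barrier in electronic energy above the complex of the two partners at ωB97M-V/def2-TZVP//B3LYP-D3(BJ)/def2-SVP in the gas phase that comes to 18.2 kcal/mol.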